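On the left of `C[C:6]#[N+:4][N-:8]/[CH:9]=[N:2]/c1ccco1>>C[c:6]1[n:4][n:8][cH:9][n:2]1-c1ccco1`, C6 carries a methyl group and is triply bonded to N4 as drawn. N4 bears the formal plus charge and its neighbour N8 the formal minus charge. N8 is joined to C9, a carbon with one hydrogen, and C9 is double-bonded to N2. N2 carries the furan ring, attached through the ring carbon next to the oxygen. So the methyl-bearing carbon sits at one end of the open chain and the furan-bearing nitrogen at the other. On the right, the C6-N2 bond forms, and that closes a five-membered ring of C6, N4, N8, C9 and N2. The methyl group stays on C6 and the furan ring stays on N2.

As drawn, from left to right, this step is a ring closure of an N-imidoyl nitrile imine to a 4H-1,2,4-triazole.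

The saddle point and the minima on both sides were optimised at B3LYP-D3(BJ)/def2-SVP in the gas phase, and every other level here is a single point on those geometries. A synthetic chemist reading this wants plain answers. How high is the barrier for this step? What does each of the other levels give for the same structures? How far is each of them from the geometry's own level?

What follows is electronic energy at B3LYP-D3(BJ)/def2-SVP in the gas phase wherever nothing else is named, with each barrier counted from the minimum at the reactant end of the path. For this step the calculation finds a 6.9 kcal/mol barrier in electronic energy above the minimum at the reactant end of the path at B3LYP-D3(BJ)/def2-SVP in the gas phase. With the dispersion term left out, the step has an 8.2 kcal/mol barrier in electronic energy above the minimum at the reactant end of the path at B3LYP/def2-SVP//B3LYP-D3(BJ)/def2-SVP in the gas phase. The next single point yields a 7.0 kcal/mol barrier in electronic energy above the minimum at the reactant end of the path at M06-2X/6-31G(d)//B3LYP-D3(BJ)/def2-SVP in the gas phase. Keeping that functional and changing the basis set brings a 7.6 kcal/mol barrier in electronic energy above the minimum at the reactant end of the path at M06-2X/def2-TZVP//B3LYP-D3(BJ)/def2-SVP in the gas phase. The last level in the set has a 6.3 kcal/mol barrier in electronic energy above the minimum at the reactant end of the path at ωB97X-D/def2-TZVP//B3LYP-D3(BJ)/def2-SVP in the gas phase.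

Now the far end of the path, the closed ring with both groups in place. Here the step shows a -43.9 kcal/mol reaction energy in electronic energy between the minima at the two ends of the path at B3LYP-D3(BJ)/def2-SVP in the gas phase. With the dispersion term left out, the step has a -41.1 kcal/mol reaction energy in electronic energy between the minima at the two ends of the path at B3LYP/def2-SVP//B3LYP-D3(BJ)/def2-SVP in the gas phase. Next comes a -51.8 kcal/mol reaction energy in electronic energy between the minima at the two ends of the path at M06-2X/6-31G(d)//B3LYP-D3(BJ)/def2-SVP in the gas phase. Changing the basis set brings a -48.6 kcal/mol reaction energy in electronic energy between the minima at the two ends of the path at M06-2X/def2-TZVP//B3LYP-D3(BJ)/def2-SVP in the gas phase. The last level in the set has a -50.8 kcal/mol reaction energy in electronic energy between the minima at the two ends of the path at ωB97X-D/def2-TZVP//B3LYP-D3(BJ)/def2-SVP in the gas phase.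

Back to the barrier, and to the distance of each level from the geometry's own. At B3LYP-D3(BJ)/def2-SVP, in electronic energy, the D3(BJ) dispersion term lowers the barrier, counted from the minimum at the reactant end of the path, by 1.3 kcal/mol. For the next single point, going from B3LYP-D3(BJ)/def2-SVP to M06-2X/6-31G(d)//B3LYP-D3(BJ)/def2-SVP, in electronic energy in the gas phase, moves the barrier, counted from the minimum at the reactant end of the path, by 0.1 kcal/mol, which counts as about the same. With the basis set changed, going from B3LYP-D3(BJ)/def2-SVP to M06-2X/def2-TZVP//B3LYP-D3(BJ)/def2-SVP, in electronic energy in the gas phase, moves the barrier, counted from the minimum at the reactant end of the path, by 0.7 kcal/mol, which counts as about the same. And for the last level, going from B3LYP-D3(BJ)/def2-SVP to ωB97X-D/def2-TZVP//B3LYP-D3(BJ)/def2-SVP, in electronic energy in the gas phase, moves the barrier, counted from the minimum at the reactant end of the path, by 0.6 kcal/mol, which counts as about the same.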